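How close can someone come to the calculation on this step, working from the drawings alone?

Let us begin with what the forecaster could see, and what not. It had the structures, the bonds that change, the level and the medium, and it had no number of the calculation at all. We will look at the same things it looked at, and you can reason along with it. The step as drawn is `O=[c:3]1[o:8][n:4][c:9](-[c:2]2cccc(-c3ncco3)c2)[o:6]1>>O=[C:3]=[O:8].c1cc(-c2ncco2)c[c:2]([N:4]=[C:9]=[O:6])c1`. The step drawn here, read from left to right, is a loss of carbon dioxide from a dioxazolone to an isocyanate (the Lossen type).

Read the reactant `O=[c:3]1[o:8][n:4][c:9](-[c:2]2cccc(-c3ncco3)c2)[o:6]1` slowly, atom by atom. Its five-membered ring runs C3, O8, N4, C9, O6 and back to C3. C3 carries a carbonyl oxygen outside the ring. C9 carries the aryl ring through C2, and that aryl ring bears a second heterocycle in the meta position. Now compare the products, `O=[C:3]=[O:8]` and `[O:6]=[C:9]=[N:4][c:2]1cccc(-c2ncco2)c1`. C3 departs with O8 and the carbonyl oxygen as carbon dioxide. N4, C9 and O6 remain as the isocyanate group, and C2 ends up bonded to N4. Four drawn bonds change: C2-N4 forms, while C2-C9, N4-O8 and C3-O6 break.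

What can be done with that, with no computer at hand? The forecaster reasoned that the nitrogen-oxygen bond should be the weak point of the ring. It expected N4-O8 and C3-O6 to stretch first, with carbon dioxide starting to depart. The forecaster thought that the aryl migration from C9 to N4 would trail that ring opening. It argued that the electron-deficient nitrogen should pull C2 across. The forecaster judged that this ring would need heating but no extreme conditions. From that it inferred a figure for the barrier. The forecaster expected C3-O6 to be substantially broken at the transition state. It expected C2-C9 to be moderately stretched, because the migration should trail the ring opening. The forecaster pictured a transition state near the middle of the path, since some bonds should be far along while the migration should be beginning.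

Now let us turn to the calculation and take one item at a time, beginning with the energies. The level is ωB97X-D/def2-TZVP//B3LYP-D3(BJ)/def2-SVP in the gas phase, the energies are given in free energy (harmonic, 1 atm) and a barrier is counted from the minimum at the reactant end of the path, unless something else is named. The overall balance of the step is a reaction energy of -50.6 kcal/mol in free energy (harmonic, 1 atm) between the minima at the two ends of the path at ωB97X-D/def2-TZVP//B3LYP-D3(BJ)/def2-SVP in the gas phase. For the climb to the saddle point, the calculation gives a 40.4 kcal/mol barrier in free energy (harmonic, 1 atm) above the minimum at the reactant end of the path at ωB97X-D/def2-TZVP//B3LYP-D3(BJ)/def2-SVP in the gas phase. The blind forecast of 32.0 kcal/mol for the barrier in free energy (harmonic, 1 atm) above the minimum at the reactant end of the path at ωB97X-D/def2-TZVP//B3LYP-D3(BJ)/def2-SVP in the gas phase proved 8.4 kcal/mol too low.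

Next comes the geometry, starting with the bond that the aryl group leaves. The optimised structures have a C2-C9 distance of 1.46 Å at the reactant end of the path and a C2-C9 distance of 1.53 Å at the transition state. The forecast of 1.72 Å for C2-C9 proved 0.19 Å too long.

Then look at the ring on the side of the carbonyl carbon. The computed path has a C3-O6 distance of 1.38 Å at the reactant end of the path and a C3-O6 distance of 2.09 Å at the transition state. On that ring bond, the forecast of 1.95 Å for C3-O6 proved 0.14 Å too short, which counts as a hit.

Two further distances complete the geometry. The nitrogen-oxygen link of the ring has an N4-O8 distance of 1.41 Å at the reactant end of the path and an N4-O8 distance of 1.93 Å at the transition state. The new bond at nitrogen has a C2-N4 distance of 2.14 Å and a C2-N4 distance of 1.39 Å at the product end of the path.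

Lengths alone make it hard to compare bonds of different kinds, so we need a second measure. Here by bond order is meant the Wiberg bond order in the IAO basis, by charge the IAO charge, at B3LYP-D3(BJ)/def2-SVP. The two ring bonds that open show an N4-O8 bond order of 0.35 at the transition state and a C3-O6 bond order of 0.22. The migrating carbon shows a C2-C9 bond order of 0.84 and a C2-N4 bond order of 0.17. Two carbon-oxygen links of the ring show an O8-C3 bond order of 1.66 and a C9-O6 bond order of 1.49.

Charges are worth a look as well, each beside its value in the reactant. The pair for the oxygen kept by the isocyanate is O6 with a charge of -0.30 e at the reactant end of the path and O6 with a charge of -0.46 e at the transition state. The pair for the oxygen leaving in carbon dioxide is O8 with a charge of -0.21 e at the reactant end of the path and O8 with a charge of -0.31 e at the transition state.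

Finally, put the bonds on one common scale, as shares of their whole change. C2-N4 stands at 15% of its change in bond order, and C2-C9 stands at 21% of its change in bond order. N4-O8 stands at 65% of its change in bond order, and C3-O6 stands at 78% of its change in bond order. On average the four forming and breaking bonds stand at 45% of their change in bond order, with a synchronicity of 0.60 at the transition state. The blind forecast that the transition state would be central holds: this is a central transition state.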